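In `CC(C)(C)[C:6]1=[CH:2][CH2:7][O:4][S@:1](=O)[CH2:3]1>>CC(C)(C)[C:6]([CH:2]=[CH2:7])=[CH2:3].O=[S:1]=[O:4]` two bonds break, C3-S1 and C7-O4, and no link between separate atoms has to be made: what has to be made are double bonds between atoms already joined. The step drawn here, read from left to right, is a retro-hetero-Diels-Alder loss of sulfur dioxide from a sultine to a diene. The reactant `CC(C)(C)[C:6]1=[CH:2][CH2:7][O:4][S@:1](=O)[CH2:3]1` is a six-membered ring, and walking round it from sulfur gives S1, O4, C7, C2, C6, C3 and back to S1. S1 carries three substituents as drawn: the ring oxygen O4, the ring methylene carbon C3, and an oxygen outside the ring, doubly bonded to it. S1 is a stereocentre as drawn. O4 links S1 to C7, a methylene carbon. C7 is attached to C2, which bears one hydrogen and is doubly bonded to C6. C6 bears a tert-butyl group and is also bonded to C3, the other methylene carbon of the ring. Neither C3 nor C7 bears any group beyond its two hydrogens, and the tert-butyl group is the one substituent on the carbon atoms of the ring. As C3-S1 and C7-O4 break, the ring opens into two fragments. C3-C6 rises to a double bond, C2-C7 rises to a double bond, and C6-C2 drops to a single bond. O4-S1 rises to a double bond. The new molecules are the diene `[CH2:7]=[CH:2][C:6](=[CH2:3])C(C)(C)C`, with C3 and C7 as its methylene ends and the tert-butyl group on C6, and sulfur dioxide `O=[S:1]=[O:4]`, in which S1 bears two doubly bonded oxygens. The transition state is endo, and at the saddle point the reacting atoms form a ring of six atoms. Barriers from the reactant at its lowest located minimum, in electronic energy, in the gas phase, on geometries optimised at B3LYP-D3(BJ)/def2-SVP. 19.9 kcal/mol at B3LYP-D3(BJ)/def2-SVP, 24.6 kcal/mol at ωB97M-V/def2-TZVP: this step's barrier moves by +4.7 kcal/mol between the two. Eight of ten of the 82 steps of its class computed alike show a move between +3.5 kcal/mol and +8.0 kcal/mol, with a median of +5.3 kcal/mol: this step lies inside that span. The barrier at B3LYP-D3(BJ)/def2-SVP with the class's median added came within 2.7 kcal/mol of the barrier at ωB97M-V/def2-TZVP in eight of ten or more of these steps: allow for as much on a next step of the class. This step's own sum, 25.2 kcal/mol, misses its barrier at ωB97M-V/def2-TZVP by 0.6 kcal/mol: within the allowance; taken as it is, the barrier at B3LYP-D3(BJ)/def2-SVP misses that at ωB97M-V/def2-TZVP by 4.7 kcal/mol; this step is itself among the 82 steps counted.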